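The question: how far along its path does the saddle point of this step lie, and does this step go with its class? We begin at the reactant end of the path, before any bond has started to change. The step as drawn is `CO[C:7]1=[C:2](OC)[CH2:4][C:3](=O)[O:8][CH2:5]1>>CO[C:7]([C:2](OC)=[CH2:4])=[CH2:5].O=[C:3]=[O:8]`. The step drawn here, read from left to right, is a retro-hetero-Diels-Alder loss of carbon dioxide from a 3,6-dihydro-2-pyranone to a diene.

The reactant, `CO[C:7]1=[C:2](OC)[CH2:4][C:3](=O)[O:8][CH2:5]1`, holds one six-membered ring, and reading round it gives C7, C2, C4, C3, O8 and C5. C7 and C2 are joined by the one carbon-carbon double bond of the ring, and each of these two carbons bears a methoxy group. C4 is a methylene group, bonded to C2 on one side and to C3 on the other. C3 is the carbonyl carbon of the ester group: it bears a carbonyl oxygen outside the ring and is bonded to the ring oxygen O8. C5 is a second methylene group, bonded to O8 and to C7. The ester group thus lies within the ring, with one methylene group on each of its two ends, and each methylene group has a methoxy-bearing carbon as its other neighbour.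

Two bonds of the ring break in this step. C4-C3 joins a methylene carbon to the carbonyl carbon, and it breaks. C5-O8 joins the other methylene carbon to the ring oxygen, and it breaks as well. The remaining changes fall on bonds that are already there. C4-C2 rises to a double bond. C7-C5 rises to a double bond. C2-C7 drops to a single bond. O8-C3 rises to a double bond.

Two molecules leave the step. C3, O8 and the carbonyl oxygen depart as carbon dioxide, `O=[C:3]=[O:8]`, in which C3 bears two double bonds to oxygen. The four carbons C4, C2, C7 and C5 stay joined as an open chain, the diene `CO[C:7]([C:2](OC)=[CH2:4])=[CH2:5]`. C4 and C5 are its two methylene ends, and C2 and C7 are its inner carbons, each bearing its methoxy group.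

At B3LYP-D3(BJ)/def2-SVP in the gas phase: electronic energies, counted from the minimum at the reactant end of the path; a bond's progress is the share made of its change in Wiberg bond order between the path's two ends. The step has a barrier of 32.0 kcal/mol and a reaction energy of -7.1 kcal/mol. At the saddle point C4-C3 measures 1.64 Å (bond order 0.77) and C5-O8 measures 2.12 Å (bond order 0.32). 43%: so far, on the mean, the two breaking bonds have come at the saddle point; over 409 steps of the class, computed alike, the median is 53%, and the middle eight tenths run from 50% to 56%: this step lies under the lower end of that span. Halved at the median of their reaction energies, -0.4 kcal/mol, these steps show a median of 53% at the saddle points of the half with the lower reaction energies and of 54% in the other half: within a point of each other: in this class the two halves do not part; this step is of the half with the lower reaction energies. Three classes computed alike, in the order of their median reaction energies, each with that median and with the median of how far the bonds have come at its saddle points: 46 steps of the kind a 1,3-dipolar cycloaddition of a nitrile ylide to an alkyne: -91.5 kcal/mol, 16%; 415 steps of the kind a 1,3-dipolar cycloaddition of a nitrone to an alkene: -20.9 kcal/mol, 39%; this step's own class, 409 steps: -0.4 kcal/mol, 53%. Over the steps of this step's class the bond in C4-C3's place is the further along at the saddle point in 0 of every 100, the one in C5-O8's place in 100; in 0 the two are level or no call can be made; in this step C5-O8 is the further along. Eight of ten or more of the steps of this step's class keep within 3 points of its median; allow for as much on a next step of the class.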